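The trifluoromethoxy member is `FC(F)(F)OC[C:8]1([Cl:9])[N:4]=[N:2]1>>FC(F)(F)OC[C:8][Cl:9].[N:4]#[N:2]`, and the trimethylsiloxy member is `C[Si](C)(C)OC[C:8]1([Cl:9])[N:4]=[N:2]1>>C[Si](C)(C)OC[C:8][Cl:9].[N:4]#[N:2]`. The pair shown is made of two reactions of a single class: each time, from left to right as drawn, a loss of dinitrogen from a diazirine to a carbene.

The single change between the two structures is one group: the trifluoromethoxy member carries a trifluoromethoxy group at the place where the trimethylsiloxy member carries a trimethylsiloxy group. On the left-hand side of each reaction stands one molecule, a three-membered ring of C8, N2 and N4, with N4 and N2 joined by a double bond. C8 also bears Cl9 and a methylene carbon. On the right-hand side stand two molecules: dinitrogen, made of N4 and N2, and the carbene, in which C8 keeps those two substituents. C8-N4 and C8-N2 are gone, so the ring is open. N4-N2 is a triple bond on the right-hand side, which gives that pair of atoms one bond that the left-hand side does not have. The varied group stands on none of the atoms C8, N2 and N4. On both sides its oxygen atom is bonded to the methylene carbon, one carbon away from C8.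

A reaction energy is, for both members, the difference between the separate, relaxed molecules of the two sides, left-hand side subtracted from right-hand side; reactants and products keep the structures optimised at B3LYP-D3(BJ)/def2-SVP, at whichever level their energy is computed; reaction energies are ranked with their signs, the more negative being the lower, and not ranked at 1.0 kcal/mol or less apart; the four reaction energies are electronic energies, computed for the gas phase. At B3LYP-D3(BJ)/def2-SVP the reaction energy of the trifluoromethoxy member is 11.7 kcal/mol and that of the trimethylsiloxy member 12.3 kcal/mol; neither is named as the lower, since 0.6 kcal/mol is too close to call. The reaction energies at B3LYP-D3(BJ)/def2-TZVP are 3.6 kcal/mol (the trifluoromethoxy member) and 4.7 kcal/mol (the trimethylsiloxy member); the two differ by 1.1 kcal/mol, with the trifluoromethoxy member the lower. The trimethylsiloxy member's reaction energy less the trifluoromethoxy member's equals the energy of an exchange on paper, in which the trimethylsiloxy member's reaction runs forwards and the trifluoromethoxy member's backwards. From B3LYP-D3(BJ)/def2-SVP to B3LYP-D3(BJ)/def2-TZVP, -8.1 kcal/mol is the shift of the trifluoromethoxy member's reaction energy and -7.6 kcal/mol that of the trimethylsiloxy member's; the difference between the two changes by 0.5 kcal/mol, from +0.6 kcal/mol to +1.1 kcal/mol. Within the class (102 counted pairs from 78 reactions), one reaction energy shifts by 7.7 kcal/mol and a pair's difference by 0.4 kcal/mol (median sizes); in eight pairs out of ten the difference changes by 0.8 kcal/mol at most; of 64 pairs with a lower member at B3LYP-D3(BJ)/def2-SVP, that member is still the lower at B3LYP-D3(BJ)/def2-TZVP in 55, the other one in none, and the call is too close in 9; this pair is one of the pairs counted for the class. If a further pair from the class is to be judged, take the difference at B3LYP-D3(BJ)/def2-TZVP to be its value at B3LYP-D3(BJ)/def2-SVP: within 0.8 kcal/mol of that value eight times out of ten; in 55 of the 64 ranked pairs the lower member stays the same; for a single reaction energy the median shift is 7.7 kcal/mol: at least twice a difference's 0.4 kcal/mol; the accuracy of either level is not what these counts test. Held against that rule, this pair's difference changes by 0.5 kcal/mol, within the rule's 0.8 kcal/mol; the call is too close at B3LYP-D3(BJ)/def2-SVP; at B3LYP-D3(BJ)/def2-TZVP the lower reaction energy belongs to the trifluoromethoxy member.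

How often such an estimate holds was counted on some computed cases of the class; for further cases it may hold less often.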